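Keep your eye on the named atoms as you read the groups off this drawing: `Brc1ccc([NH2+:4][BH3-:6])cc1.C/[CH:5]=[N:2]/C>>Brc1ccc([NH:4][BH2:6])cc1.C[CH2:5][NH:2]C`. What sits on N4? You find a six-membered carbon ring with a bromine para to the nitrogen, then the boron B6, then two hydrogens, one of them named H4. That makes four bonds at N4, and the drawing gives it a formal plus charge. And on B6? Three hydrogens, one of them named H6, and the bond to N4, with a formal minus charge on the boron. The molecule as a whole is neutral, with the two formal charges on neighbouring atoms.

Now the other molecule. C5 bears a methyl group and one hydrogen, N2 bears a methyl group, and a double bond joins C5 to N2. Neither atom carries a formal charge, and N2 has no hydrogen at all.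

Next, look across the arrow. Where has H4 gone? It stands on N2. And H6? It stands on C5. Count the bonds: two form, H4-N2 and H6-C5, and two break, H4-N4 and B6-H6. C5-N2 drops to a single bond. On the right, N4 keeps its ring, one hydrogen and B6, and B6 keeps two hydrogens, and neither atom bears a formal charge. The imine has become an amine: N2 carries a methyl group, an ethyl group and the former H4, and C5 now has two hydrogens beside its methyl group. The bromine stays on the same ring carbon on both sides. So the molecule on the left passes one hydrogen from nitrogen and one from boron to the two ends of the double bond.

How high is the pass for this exchange? Energies are electronic, at B3LYP-D3(BJ)/def2-SVP; the barrier is counted from the complex of the two partners; each number in a solvent rests on single points at the gas-phase geometries and is set against the gas phase; 0.5 kcal/mol or less counts as about the same. The calculation finds a barrier of 17.6 kcal/mol in the gas phase. With the conductor-like model, acetonitrile lowers the barrier by 0.9 kcal/mol; toluene lowers it by 0.3 kcal/mol: the second counts as about the same as in the gas phase. With SMD, acetonitrile lowers the barrier by 1.5 kcal/mol; toluene lowers it by 0.3 kcal/mol: the second counts as about the same as in the gas phase. The two continuum models part most for acetonitrile: SMD gives a barrier 0.6 kcal/mol lower than the conductor-like model. The charges are IAO charges. The named atoms are the ring-bound nitrogen N4, the boron B6 on it, the hydrogens H4 and H6 on those two, and the imine carbon C5 and imine nitrogen N2; at them H4-N2 and H6-C5 form, H4-N4 and B6-H6 break, and C5-N2 drops to a single bond. The named atoms bear about as much charge, whatever its sign, at the transition state as at the reactant end of the path. Of every 100 steps computed alike whose named atoms bear about as much charge, signs aside, at the transition state, acetonitrile in the conductor-like model lowers the barrier in 46, leaves it about the same in 36 and raises it in 18: this step is one of the 46 with the lower barrier; in SMD acetonitrile lowers this step's barrier.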